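A: The forecaster saw the two drawn structures, `C[CH2:1][n:2]1[nH][n:3]1O` and `C[CH2:1][N@+:3]1(O)N[N-:2]1`, the list of changing bonds, the level and the medium. It saw no number from the calculation.

B: What do the drawings show by themselves?

A: A ring of three nitrogen atoms. In the reactant the ethyl group hangs on N2 through C1, and N3 carries the hydroxyl group. In the product C1 is attached to N3, which is drawn with a positive formal charge, and N2 is drawn with a negative one. C1-N3 forms and C1-N2 breaks. The reacting atoms C1, N2 and N3 make a ring of three atoms at the transition state.

B: How did the forecaster get from there to lengths?

A: The forecaster pictured C1 bridging N2 and N3 at once. It reasoned that the small ring keeps the two nitrogen atoms close, so that neither partial bond would need to be stretched very much. It expected C1 to stand closer to N3 than to N2.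

B: And the position of the transition state?

A: The forecaster reasoned that the product, with opposite charges on neighbouring ring atoms, should lie well above the reactant. It therefore expected a late transition state that would look like the product.

B: The barrier?

A: The forecaster thought the oxygen on N3 would make that nitrogen a poor place to receive an alkyl group. It argued that a primary carbon could do nothing for the bridged arrangement, and that the saturated ring could not spread the charge growing on N2. It expected a very high barrier on these counts.

B: Now the calculation. Geometry before energy, please.

A: The saddle point shows lengths of 1.93 Å for C1-N3 and 2.17 Å for C1-N2 at the transition state.

B: Before you quote bond orders, say what they mean.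

A: A note on terms: by bond order is meant the Wiberg bond order in the IAO basis, by charge the IAO charge, at B3LYP-D3(BJ)/def2-SVP on the data set's geometries. The calculation gives a bond order of 0.40 for C1-N3 at the transition state and a bond order of 0.32 for C1-N2. On how much each has changed: C1-N3 stands at 44% of its change in bond order, and C1-N2 stands at 70% of its change in bond order.

B: The average of the two?

A: As the calculation has it, on average the two forming and breaking bonds stand at 57% of their change in bond order. It also gives a synchronicity of 0.77 at the transition state.

B: Where does the charge sit?

A: The calculation puts -0.34 e on N2 at the transition state, 0.11 e on N3 and -0.04 e on C1.

B: Then the energies, with their convention.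

A: The convention is this: unless something else is named, an energy here is an electronic energy at B3LYP-D3/TZVP in the gas phase, and a barrier is counted from the reactant as the data set optimised it on its own. Bond orders and charges are ours, at B3LYP-D3(BJ)/def2-SVP on the geometries of the RGD1 data set; the energies are that set's own, at B3LYP-D3/TZVP; the set assigned the saddle point to this reaction with a trained classifier, and it reports no path followed from it at a DFT level. For the forward direction the calculation gives a barrier of 71.6 kcal/mol in electronic energy at B3LYP-D3/TZVP in the gas phase (above the reactant as the data set optimised it on its own).

B: And between the two sides?

A: The calculation gives a reaction energy in electronic energy at B3LYP-D3/TZVP in the gas phase (between the molecules of the two sides, each as the data set optimised it on its own) that comes to 19.2 kcal/mol. For the way back it gives a reverse barrier of 52.4 kcal/mol in electronic energy at B3LYP-D3/TZVP in the gas phase (above the product as the data set optimised it on its own).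

B: Go through the verdicts item by item. The forming bond?

A: On C1-N3: the blind forecast of 1.90 Å for C1-N3 at the transition state was 0.03 Å too short, which counts as a hit.

B: The breaking bond?

A: On C1-N2: the forecast of 2.05 Å for C1-N2 was 0.12 Å too short, which counts as a hit.

B: The position?

A: On the position of the saddle point: the blind forecast that the transition state would be late does not hold: the transition state is central.

B: And the height?

A: On the barrier: the blind forecast of 48.0 kcal/mol for the barrier in electronic energy at B3LYP-D3/TZVP in the gas phase (above the reactant as the data set optimised it on its own) was 23.6 kcal/mol too low.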